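In `CC(C)C[C:4]#[N+:6][CH-:9]/[C:7](C)=[N:2]/C>>CC(C)C[c:4]1[n:2](C)[c:7](C)[cH:9][n:6]1`, an isobutyl group sits on C4 and a methyl group on N2, the two atoms that the step joins; a further methyl group sits on C7, next to N2, and C9 carries one hydrogen.

As drawn, from left to right, this step is a ring closure of a C-imidoyl nitrile ylide to an imidazole.

What is the molecule on the left? It is an open chain whose backbone runs through C4, N6, C9, C7 and N2, with a triple bond C4-N6 at one end and a double bond C7-N2 at the other. N6 bears a formal positive charge and C9 a formal negative charge, so the molecule as a whole is neutral.

What is the molecule on the right? It is an imidazole, a five-membered ring holding two nitrogen atoms. C4 stands between N2 and N6, N2 keeps its methyl group, and N6 carries no substituent.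

Which bonds are new, and which are gone? C4-N2 forms, and this one new bond closes the ring. No bond breaks.

What happens to the bonds that remain? C7-N2 drops to a single bond and C9-C7 rises to a double bond, while C4-N6, a triple bond on the left, is drawn as a double bond on the right.

What becomes of the formal charges? The right side draws none: N6 is a neutral ring nitrogen, and C9 is a ring carbon with its hydrogen.

Throughout this class one molecule becomes another; a single level serves throughout, B3LYP-D3(BJ)/def2-SVP in the gas phase, for geometries and harmonic frequencies too; the two reaction energies told here are taken between the reactant and the product, each at its lowest located minimum, as the product side's energy less the reactant side's; 298.15 K, every species an ideal gas at 1 atm.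

The electronic reaction energy of this step, -59.3 kcal/mol, becomes -55.5 kcal/mol in free energy: the correction amounts to +3.8 kcal/mol.

By itself the entropy term is +1.9 kcal/mol: no molecule is gained or lost, so little free motion is traded for vibration or back; the remaining +1.9 kcal/mol of the correction comes from zero-point energy and thermal enthalpy.

Over all 14,077 computed steps in which one molecule becomes another, whatever their class, none larger than 26 non-hydrogen atoms, the correction has a median of 0.0 kcal/mol, and four in five lie between -1.7 kcal/mol and +2.8 kcal/mol; for a step whose class is not counted, that gives: the electronic reaction energy as it stands, margin 2.8 kcal/mol.

Among 43 counted steps of this class the median correction is +4.9 kcal/mol; +4.0 kcal/mol to +5.7 kcal/mol holds four in five; this step's own correction lies under that range.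

The class's rule gives a further step's reaction energy in free energy as its electronic reaction energy plus 4.9 kcal/mol, give or take 0.9 kcal/mol, that range's farthest reach from its median; neither margin says how accurate a reaction energy is at this level: each measures the spread of the correction.

Here the rule by the count of molecules leaves -59.3 kcal/mol as it stands, and the calculation gives -55.5 kcal/mol: a gap of 3.8 kcal/mol, outside that rule's margin of 2.8 kcal/mol.

With the class's median instead, -59.3 kcal/mol plus 4.9 kcal/mol makes -54.4 kcal/mol, 1.1 kcal/mol away from the computed -55.5 kcal/mol, outside the class's margin of 0.9 kcal/mol; of the two the class's rule lands nearer. This step's electronic reaction energy is better taken from ωB97M-V/def2-TZVP, which on the same geometries gives -66.6 kcal/mol.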